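`CC(C)CC[C@:4]1([Cl:1])[N:6]=[N:2]1`

A: Take C4 in the drawing. It bears the chlorine Cl1 and an alkyl chain, and it is bonded to both N6 and N2. That makes four bonds at C4, and it carries no hydrogen.

B: What does the chain look like?

A: Two methylene groups lead away from C4 to a carbon with two methyl groups. The nitrogen atoms bear no other substituent.

B: And the ring?

A: The ring has three members, and its two nitrogen atoms are joined by a double bond as drawn.

B: Write out the whole step with its labels.

A: The step runs `CC(C)CC[C@:4]1([Cl:1])[N:6]=[N:2]1>>CC(C)CC[C:4][Cl:1].[N:6]#[N:2]`.

B: Which bonds have to change, going by the drawing?

A: C4-N6 and C4-N2 break. On the right, N6 and N2 stand alone as `N#N`, drawn with a triple bond. C4 keeps Cl1 and the chain in `CC(C)CC[C]Cl`.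

B: What do we call that?

A: As drawn, from left to right, this step is a loss of dinitrogen from a diazirine to a carbene.

B: Then follow the path from the reactant end.

A: Energies will come along with the bonds at C4. The level is B3LYP-D3(BJ)/def2-SVP in the gas phase and the energies are given in electronic energy, unless something else is named; a barrier is counted from the minimum at the reactant end of the path. The charges are IAO charges and the bond orders are of Wiberg's kind, in the IAO basis.

B: Look at C4-N6 and C4-N2 near the start of the stretch. What stands there?

A: 2% into the stretch of the path in which the bonds change, the electronic energy at B3LYP-D3(BJ)/def2-SVP in the gas phase stands at 13.7 kcal/mol above the minimum at the reactant end of the path; C4-N6 is 1.63 Å long (bond order 0.88), C4-N2 is 1.50 Å long (0.95). Along the path the bonds change in one stage.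

B: Where does the transition state lie?

A: The transition state comes at 37% of the stretch of the path in which the bonds change.

B: How high is it?

A: The climb comes out as a barrier of 34.5 kcal/mol in electronic energy above the minimum at the reactant end of the path at B3LYP-D3(BJ)/def2-SVP in the gas phase. Beside it stands a barrier of 34.5 kcal/mol in electronic energy above the minimum at the reactant end of the path at ωB97M-V/def2-TZVP//B3LYP-D3(BJ)/def2-SVP in the gas phase.

B: How far have the two breaking bonds changed at that transition state?

A: The two breaking bonds have made 41% of their change in bond order at the transition state, on average: by that measure (under 40% early, over 60% late) it is central; where it lies on the way, in per cent of the stretch, is another measure.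

B: And what do C4-N6 and C4-N2 look like further on, past the transition state?

A: 48% into the stretch of the path in which the bonds change, the electronic energy at B3LYP-D3(BJ)/def2-SVP in the gas phase stands at 33.0 kcal/mol above the minimum at the reactant end of the path; C4-N6 is 2.19 Å long (bond order 0.37), C4-N2 is 1.88 Å long (0.47). The point at 48% of that stretch is not the path's end: its energy stands 20.7 kcal/mol above the minimum at the product end of the path. The whole step carries a reaction energy of 12.3 kcal/mol in electronic energy between the minima at the two ends of the path at B3LYP-D3(BJ)/def2-SVP in the gas phase.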